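Start with what the forecaster could see, and what it could not. It could see the structures, the bonds that change, and the method by which the question would be settled. It could see no energy, no length, no bond order from the calculation. Put yourself in that seat and look at the reactant, `C[O:9][C:7](=O)[O:6][C:5]#N`.

What is bonded to what? C7 is the carbonyl carbon, and it carries two further oxygens. O9 bears the methyl group. O6 bears C5, the carbon of the cyano group. The products are `C[O:9][C:5]#N` and `O=[C:7]=[O:6]`. Read the two sides against each other and the list of changes is fixed: O9-C5 forms, O6-C5 breaks, and C7-O9 breaks. The cyano carbon moves from one oxygen to the other, and C7 leaves with O6 as carbon dioxide. The reacting atoms O9, C7, O6 and C5 close a ring of four atoms at the transition state.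

How did the forecaster get from there to a barrier? The forecaster reasoned that the cyano group would make C5 ready to take up a lone pair of O9 while its link to O6 stretches. It expected the release of carbon dioxide to help the step along. Against that, the forecaster argued that a ring of four would force bent angles at both oxygens and at the migrating carbon. It also thought that the cost of the two breaking bonds would be only partly repaid at the saddle point. From this balance it guessed its barrier.

And the geometry? The forecaster pictured a transfer between two oxygens that look alike and sit on the same carbon. It therefore expected the two contacts of C5 to be nearly symmetric, with the breaking one expected to be slightly the shorter. Both should, in the forecaster's view, be stretched beyond an ordinary single bond. On the position along the path, the forecaster concluded that the transition state would be central.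

Now to the calculation, and the geometry comes before the energy. Take the new bond: the optimised saddle point has O9-C5 measuring 1.53 Å at the transition state, on the way to O9-C5 measuring 1.29 Å at the product end of the path. The blind forecast of 1.95 Å for O9-C5 at the transition state is 0.42 Å longer than the calculated value.

What of the bond that C5 gives up? It sets out as O6-C5 measuring 1.30 Å at the reactant end of the path, and the saddle point shows O6-C5 measuring 1.63 Å at the transition state. For this second contact, the forecast of 1.85 Å for O6-C5 is 0.22 Å longer than the calculated value. Set the two side by side: O6-C5 at the transition state, 1.63 Å, is longer than O9-C5, 1.53 Å. The forecaster's guess that the breaking contact would be slightly the shorter does not hold.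

How far have the bonds come? You need a convention for that: the bond orders are of Wiberg's kind, in the IAO basis and the charges are IAO charges, at B3LYP-D3(BJ)/def2-SVP. With it, O9-C5 has covered 57% of the way to its product bond order at the transition state, and O6-C5 has covered 49% of the way to its product bond order. For the bond that frees the carbon dioxide, C7-O9 has covered 44% of the way to its product bond order. Over the whole ring, the three forming and breaking bonds have made 50% of their change in bond order on average. As to where the saddle point lies, the blind forecast that the transition state would be central holds: the transition state is central.

That leaves the height of the climb. One more convention, said once: unless something else is named, an energy here is an electronic energy at M06-2X/def2-TZVP on geometries from B3LYP-D3(BJ)/def2-SVP in the gas phase, and a barrier is counted from the minimum at the reactant end of the path. The calculation finds a barrier in electronic energy above the minimum at the reactant end of the path at M06-2X/def2-TZVP//B3LYP-D3(BJ)/def2-SVP in the gas phase that comes to 59.6 kcal/mol. On that number, the blind forecast of 38.0 kcal/mol for the barrier in electronic energy above the minimum at the reactant end of the path at M06-2X/def2-TZVP//B3LYP-D3(BJ)/def2-SVP in the gas phase lies 21.6 kcal/mol under the calculated value.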